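The step is drawn as `C/[N+:3]([O-:1])=[CH:4]/C1CC1.C[C:9]#[C:2]C>>C[N:3]1[O:1][C:2](C)=[C:9](C)[C@H:4]1C1CC1`. The step drawn here, read from left to right, is a 1,3-dipolar cycloaddition of a nitrone to an alkyne. In the nitrone, N3 bears a methyl group and carries the formal positive charge, while the formal negative charge lies on O1. The double bond of this molecule joins N3 to C4, and C4 bears one hydrogen and a cyclopropyl group. The alkyne is symmetric as drawn: a methyl group stands on each of its two carbons, C2 and C9. Two bonds form: C4-C9 joins the cyclopropyl-bearing carbon of the nitrone to one alkyne carbon, and O1-C2 joins the oxygen to the other. C4-N3 drops to a single bond, and C9-C2, a triple bond in the alkyne, is a double bond in the product. The formal charges on N3 and O1 are absent from the drawn product, a neutral molecule in which O1, C2, C9, C4 and N3 make up one ring. C4 there bears four different groups, namely hydrogen, the cyclopropyl group, N3 and C9, and the product is drawn with one configuration at this centre. The structures are the gas-phase ones throughout, and a solvent model is laid on them in single-point calculations; every barrier here is an electronic energy at B3LYP-D3(BJ)/def2-SVP; each barrier stands above the separated molecules. For this step a barrier of 12.0 kcal/mol in the gas phase stands beside one of 16.4 kcal/mol in a conductor-like polarizable continuum model of acetonitrile: the change of medium shifts the barrier by +4.4 kcal/mol. Looking at all 473 counted steps of this class, the median shift of the barrier is +3.8 kcal/mol; eight of ten lie between +2.3 kcal/mol and +5.1 kcal/mol; this step is one of the counted; it lies within that span. As for a further step of this class, add 3.8 kcal/mol to the value in the gas phase, and the result estimates that step's barrier in the conductor-like model of acetonitrile; the margin that goes with the estimate is 1.5 kcal/mol (so far does the span reach from its median); the margin speaks of the shift alone and leaves open whether the continuum model is right. Taking this step as the case, 12.0 kcal/mol plus 3.8 kcal/mol is 15.8 kcal/mol; in the conductor-like model of acetonitrile the calculation finds 16.4 kcal/mol, so that 0.6 kcal/mol lies between the two, inside the margin; without the 3.8 kcal/mol of the rule the gap is 4.4 kcal/mol.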